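`Cl/[CH:8]=[CH:3]\[CH:9]=[CH2:6].c1coc([CH:5]=[O:1])n1`

Chlorine sits on C8, at one end of the chain in `Cl/[CH:8]=[CH:3]\[CH:9]=[CH2:6].c1coc([CH:5]=[O:1])n1>>Cl[C@@H:8]1[CH:3]=[CH:9][CH2:6][C@@H:5](c2ncco2)[O:1]1`. The other end, C6, is a bare methylene end, and C3 and C9 between them carry only hydrogen. In the aldehyde, C5 bears O1 and a five-membered ring holding oxygen and nitrogen.

As drawn, from left to right, this step is a hetero-Diels-Alder reaction of a diene with a heterodienophile.

Which bonds change? Two bonds form, C6-C5 and C8-O1, and they close a ring of six atoms. C5-O1 drops to a single bond. C6-C9 and C3-C8 drop to single bonds, and C9-C3 rises to a double bond.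

What should such a step cost? The forecaster reasoned that a carbonyl group would be a poor partner for a simple diene because its carbon-oxygen pi bond was strong and polar. The ring on C5 was expected to help somewhat by lowering the empty orbital of the carbonyl group. The chlorine on C8 was expected to add to the barrier.

What should it release? The forecaster reasoned that trading two pi bonds for two sigma bonds would release energy. It expected less release than in an all-carbon case because the strong carbon-oxygen pi bond would be lost. The forecaster thought that chlorine and the ring oxygen on the same carbon would add some stabilisation.

How high is the climb? Unless the sentence names something else, read every energy as electronic energy at ωB97M-V/def2-TZVP on geometries from B3LYP-D3(BJ)/def2-SVP in the gas phase and every barrier as measured from the separated molecules. The calculation arrives at a barrier of 28.6 kcal/mol above the separated molecules, in electronic energy at ωB97M-V/def2-TZVP//B3LYP-D3(BJ)/def2-SVP in the gas phase. The blind forecast of 27.5 kcal/mol for the barrier in electronic energy above the separated molecules at ωB97M-V/def2-TZVP//B3LYP-D3(BJ)/def2-SVP in the gas phase was 1.1 kcal/mol too low, which counts as a hit.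

What happens to that figure as the kind of energy changes? The first correction brings a barrier of 30.2 kcal/mol above the separated molecules, in electronic energy with zero-point energy at ωB97M-V/def2-TZVP//B3LYP-D3(BJ)/def2-SVP in the gas phase. The next kind of energy has a barrier of 29.4 kcal/mol above the separated molecules, in enthalpy at ωB97M-V/def2-TZVP//B3LYP-D3(BJ)/def2-SVP in the gas phase. Free energy comes next, with a barrier of 43.4 kcal/mol above the separated molecules, in free energy (harmonic, 1 atm) at ωB97M-V/def2-TZVP//B3LYP-D3(BJ)/def2-SVP in the gas phase. The treatment of low modes after Grimme gives each vibration an entropy between that of a harmonic oscillator and that of a free rotor, closer to the rotor the softer the vibration, while zero-point energy and enthalpy stay harmonic. That treatment brings a barrier of 44.2 kcal/mol above the separated molecules, in free energy (low modes after Grimme, 1 atm) at ωB97M-V/def2-TZVP//B3LYP-D3(BJ)/def2-SVP in the gas phase. Changing the standard state brings a barrier of 41.5 kcal/mol above the separated molecules, in free energy (harmonic, 1 M) at ωB97M-V/def2-TZVP//B3LYP-D3(BJ)/def2-SVP in the gas phase and a barrier of 42.4 kcal/mol above the separated molecules, in free energy (low modes after Grimme, 1 M) at ωB97M-V/def2-TZVP//B3LYP-D3(BJ)/def2-SVP in the gas phase.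

What do other functionals say on the same structures? On the geometries optimised at B3LYP-D3(BJ)/def2-SVP, the saddle point's and those of the minima on both sides, the barrier in electronic energy above the separated molecules in the gas phase comes to 23.3 kcal/mol at B3LYP-D3(BJ)/def2-SVP, 28.5 kcal/mol at M06-2X/def2-TZVP, 24.5 kcal/mol at PBE0-D3(BJ)/def2-TZVP, 31.3 kcal/mol at ωB97X-D/def2-TZVP and 28.6 kcal/mol at ωB97M-V/def2-TZVP. Set against the functional of the geometries, going from B3LYP-D3(BJ)/def2-SVP to M06-2X/def2-TZVP//B3LYP-D3(BJ)/def2-SVP, in electronic energy in the gas phase, raises the barrier, counted from the separated molecules, by 5.2 kcal/mol. In the same way, going from B3LYP-D3(BJ)/def2-SVP to PBE0-D3(BJ)/def2-TZVP//B3LYP-D3(BJ)/def2-SVP, in electronic energy in the gas phase, raises the barrier, counted from the separated molecules, by 1.2 kcal/mol. The third comparison is this one: going from B3LYP-D3(BJ)/def2-SVP to ωB97X-D/def2-TZVP//B3LYP-D3(BJ)/def2-SVP, in electronic energy in the gas phase, raises the barrier, counted from the separated molecules, by 8.0 kcal/mol.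

What does a surrounding continuum do to the barrier? Going from the gas phase to a conductor-like polarizable continuum model of acetonitrile at B3LYP-D3(BJ)/def2-SVP, in electronic energy, raises the barrier, counted from the separated molecules, by 1.2 kcal/mol, and going from the gas phase to the SMD (solvation model based on density) continuum model of acetonitrile at B3LYP-D3(BJ)/def2-SVP, in electronic energy, moves the barrier, counted from the separated molecules, by 0.6 kcal/mol: the two values count as about the same. Then, with the other solvent, going from the gas phase to a conductor-like polarizable continuum model of toluene at B3LYP-D3(BJ)/def2-SVP, in electronic energy, moves the barrier, counted from the separated molecules, by 0.6 kcal/mol: the two values count as about the same, and going from the gas phase to the SMD (solvation model based on density) continuum model of toluene at B3LYP-D3(BJ)/def2-SVP, in electronic energy, moves the barrier, counted from the separated molecules, by 0.5 kcal/mol: the two values count as about the same.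

Where does the step lead? The step ends with a reaction energy of -24.9 kcal/mol between the minima at the two ends of the path, in electronic energy at ωB97M-V/def2-TZVP//B3LYP-D3(BJ)/def2-SVP in the gas phase. The functional of the geometries gives a reaction energy of -20.2 kcal/mol between the minima at the two ends of the path, in electronic energy at B3LYP-D3(BJ)/def2-SVP in the gas phase. The step also has a reaction energy of -32.6 kcal/mol between the separate, relaxed molecules of the two sides, in electronic energy at ωB97M-V/def2-TZVP//B3LYP-D3(BJ)/def2-SVP in the gas phase. The blind forecast of -14.0 kcal/mol for the reaction energy in electronic energy between the separate, relaxed molecules of the two sides at ωB97M-V/def2-TZVP//B3LYP-D3(BJ)/def2-SVP in the gas phase was 18.6 kcal/mol too high.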